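Six atoms make up the ring in which the bonds change at the saddle point of `CS/[CH:7]=[CH:1]/[CH:2]=[CH2:5].CCOC[CH:4]=[O:6]>>CCOC[C@@H:4]1[C@@H:7](SC)[CH:1]=[CH:2][CH2:5][O:6]1`: C7, C1, C2, C5, O6 and C4. As drawn, from left to right, this step is a hetero-Diels-Alder reaction of a diene with a heterodienophile.

What can be read off the drawing before any energy is asked for? The diene `[CH2:5]=[CH:2]/[CH:1]=[CH:7]/SC` carries the methylthio group on C7, and the aldehyde `CCOC[CH:4]=[O:6]` carries the ethoxymethyl group on C4. C7-C4 forms, and C5-O6 forms. C7-C1 drops to a single bond, C2-C5 drops to a single bond, C4-O6 drops to a single bond, and C1-C2 rises to a double bond. In the product `CCOC[C@H:4]1[O:6][CH2:5][CH:2]=[CH:1][C@@H:7]1SC`, O6 stands between C5 and C4.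

Any barrier for this step is a barrier at some level, so a careful reader asks where the structures come from. The saddle point and the minima on both sides were optimised at B3LYP-D3(BJ)/def2-SVP, and each further level below is a single point on those geometries. Two questions are open. How high is the saddle point above the separated molecules at each level? How far apart do the levels put the numbers for this one step?

What follows is electronic energy at B3LYP-D3(BJ)/def2-SVP in the gas phase, with each barrier counted from the separated molecules, wherever nothing else is named. For this step the calculation gives a barrier of 17.4 kcal/mol in electronic energy above the separated molecules at B3LYP-D3(BJ)/def2-SVP in the gas phase. What does a different functional with a different basis set give? On the same geometries the answer is a barrier of 25.7 kcal/mol in electronic energy above the separated molecules at ωB97M-V/def2-TZVP//B3LYP-D3(BJ)/def2-SVP in the gas phase. And a third level? This one brings a barrier of 26.0 kcal/mol in electronic energy above the separated molecules at ωB97X-D/6-311+G(d,p)//B3LYP-D3(BJ)/def2-SVP in the gas phase.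

The two ends of the step need the same check, since a saddle point is only one of the structures involved. What separates product from reactants? The step carries a -27.5 kcal/mol reaction energy in electronic energy between the separate, relaxed molecules of the two sides at B3LYP-D3(BJ)/def2-SVP in the gas phase. Next comes a -26.4 kcal/mol reaction energy in electronic energy between the separate, relaxed molecules of the two sides at ωB97M-V/def2-TZVP//B3LYP-D3(BJ)/def2-SVP in the gas phase. The third entry is a -25.8 kcal/mol reaction energy in electronic energy between the separate, relaxed molecules of the two sides at ωB97X-D/6-311+G(d,p)//B3LYP-D3(BJ)/def2-SVP in the gas phase.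

One thing is still to be pinned down: the size of the step from the geometry's own level to each single point, taken barrier by barrier. Going from B3LYP-D3(BJ)/def2-SVP to ωB97M-V/def2-TZVP//B3LYP-D3(BJ)/def2-SVP, in electronic energy in the gas phase, raises the barrier, counted from the separated molecules, by 8.3 kcal/mol. For the remaining level, going from B3LYP-D3(BJ)/def2-SVP to ωB97X-D/6-311+G(d,p)//B3LYP-D3(BJ)/def2-SVP, in electronic energy in the gas phase, raises the barrier, counted from the separated molecules, by 8.6 kcal/mol.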